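Picture what the forecaster had on the desk: the drawn structures, the bonds that change, and nothing computed. You have the same view to start from. The reactant is `CNN(C)CC=O`, and the whole change reads `C[NH:6][N:3](C)[CH2:8][CH:1]=O>>C[N:3]=[CH2:8].C[NH:6][CH:1]=O`. N6 carries a hydrogen and a methyl group and is bonded to N3. N3 carries its own methyl group and the methylene carbon C8, and C8 is bonded to the aldehyde carbon C1. What has to happen? N6-C1 forms, C8-C1 breaks and N3-N6 breaks, and the molecule comes apart into `[CH2:8]=[N:3]C` and `C[NH:6][CH:1]=O`. The reacting atoms N6, N3, C8 and C1 make a ring of four atoms at the transition state.

How did the reasoning go from there? The forecaster pictured the lone pair of N6 attacking the aldehyde carbon while two sigma bonds stretch. It reasoned that a small cyclic arrangement is geometrically awkward and that the exchange should be costly. The forecaster thought that a weak nitrogen-nitrogen bond would ease the step, and that the carbonyl oxygen could take up electron density. The forecaster judged that the driving force would only partly bring the barrier down. For the geometry, it reasoned that the attack on the carbonyl should run in front, so the new bond should be fairly advanced. The breaking carbon-carbon bond was expected to be stretched past a normal single bond but still short of separation. The forecaster concluded that making and breaking should be roughly balanced, so the transition state was expected to be central.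

Now the geometry. Where does the new bond stand at the saddle point? The optimised structure has N6-C1 measuring 1.56 Å at the transition state, on the way to N6-C1 measuring 1.36 Å at the product end of the path. On this distance, the blind forecast of 1.75 Å for N6-C1 at the transition state was 0.19 Å too long. And the carbon-carbon bond? It starts with C8-C1 measuring 1.52 Å at the reactant end of the path, and the saddle point shows C8-C1 measuring 1.80 Å at the transition state. The forecast of 2.05 Å for C8-C1 was 0.25 Å too long. The nitrogen-nitrogen bond goes from N3-N6 measuring 1.41 Å at the reactant end of the path to N3-N6 measuring 1.96 Å at the transition state.

How far has each bond come? A word on terms: charges are IAO charges and bond orders are Wiberg bond orders in the IAO basis, at B3LYP-D3(BJ)/def2-SVP. By that count N6-C1 stands at 64% of its change in bond order at the transition state, C8-C1 stands at 39% of its change in bond order and N3-N6 stands at 55% of its change in bond order. In the calculation, the three forming and breaking bonds have made 53% of their change in bond order on average. As to where the saddle point lies, the blind forecast that the transition state would be central holds: the saddle point is central.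

How high is the climb? The convention comes before the number: unless something else is named, an energy here is an electronic energy at M06-2X/def2-TZVP on geometries from B3LYP-D3(BJ)/def2-SVP in the gas phase, and a barrier is counted from the minimum at the reactant end of the path. The calculation finds a barrier of 61.5 kcal/mol in electronic energy above the minimum at the reactant end of the path at M06-2X/def2-TZVP//B3LYP-D3(BJ)/def2-SVP in the gas phase. Here the blind forecast of 38.0 kcal/mol for the barrier in electronic energy above the minimum at the reactant end of the path at M06-2X/def2-TZVP//B3LYP-D3(BJ)/def2-SVP in the gas phase was 23.5 kcal/mol too low.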